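Student: How high is the barrier when these two molecules close a ring, and what does the transition state look like?

Tutor: Let me begin with a forecaster who saw only the drawn structures. The forecaster thought at once of a ring closure in which nothing needs to break. It reasoned that the methylene end of the ylide and the terminal methylene of the alkene would both be the nucleophilic ends of their molecules. It reasoned likewise that the cyano-bearing carbon and the methoxy-bearing carbon would both be the electrophilic ends. Like would then meet like in this pairing, and the forecaster expected the barrier to be pushed up by that. The forecaster also expected the substituted carbon of the alkene to add to the cost. For the geometry, the forecaster expected the contact between the two methylene carbons to be the tighter one. The contact between the two substituted carbons should, it thought, stay more open. The forecaster judged that the energy released in making two sigma bonds would keep the transition state from being late. It concluded that the transition state would be central.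

Now the structures themselves, with their labels. The whole change is `C/[N+:8]([CH2-:2])=[CH:7]\C#N.CO[C:4](C)=[CH2:5]>>CO[C@:4]1(C)[C@@H:7](C#N)[N:8](C)[CH2:2][CH2:5]1`. To fix the names, partner A is `[CH2-:2]/[N+:8](C)=[CH:7]/C#N`, which bears C2, C7 and N8, and partner B is `[CH2:5]=[C:4](C)OC`, which bears C4 and C5. C7-C4 forms and C2-C5 forms, and the product `CO[C@@]1(C)CCN(C)[C@@H]1C#N` holds a five-membered ring with one nitrogen in it. The saddle point has the endo shape, and the path has a single stage. Endo and exo go by the alkene's methyl group here, and not by its ether group.

Take the geometry bond by bond. The optimised saddle point shows a C7-C4 distance of 2.64 Å at the transition state. On that contact, the forecast of 2.50 Å for C7-C4 is 0.14 Å shorter than the calculated value and counts as a hit. The other contact appears with a C2-C5 distance of 2.27 Å. The forecast of 2.22 Å for C2-C5 is 0.05 Å shorter than the calculated value and counts as a hit. The motion across the saddle point belongs to a single imaginary frequency of 356i cm-1, and within it C2-C5 makes up 74% of the stretching of the two forming bonds in the imaginary mode.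

Next comes the height of the saddle point. A convention is needed here: what follows is free energy (low modes after Grimme, 1 M) at ωB97M-V/def2-TZVP on geometries from B3LYP-D3(BJ)/def2-SVP in the gas phase wherever nothing else is named, with each barrier counted from the separated molecules. Splitting the electronic energy between the two molecules, the calculation finds that the electronic distortion energy of partner B at B3LYP-D3(BJ)/def2-SVP in the gas phase, 10.8 kcal/mol, is larger than that of partner A, 8.9 kcal/mol. Against this cost stands an electronic interaction energy of -16.8 kcal/mol between the two distorted partners at the transition state at B3LYP-D3(BJ)/def2-SVP in the gas phase. What remains is a 2.8 kcal/mol barrier in electronic energy above the separated molecules at B3LYP-D3(BJ)/def2-SVP in the gas phase. The quantity you asked about comes out as a 20.1 kcal/mol barrier in free energy (low modes after Grimme, 1 M) above the separated molecules at ωB97M-V/def2-TZVP//B3LYP-D3(BJ)/def2-SVP in the gas phase. For the height, then, the blind forecast of 22.0 kcal/mol for the barrier in free energy (low modes after Grimme, 1 M) above the separated molecules at ωB97M-V/def2-TZVP//B3LYP-D3(BJ)/def2-SVP in the gas phase lies 1.9 kcal/mol over the calculated value and counts as a hit. Beyond the saddle point the ring product is reached with a reaction energy in free energy (low modes after Grimme, 1 M) between the separate, relaxed molecules of the two sides at ωB97M-V/def2-TZVP//B3LYP-D3(BJ)/def2-SVP in the gas phase that comes to -42.0 kcal/mol.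

What is left is the place of the saddle point along the way from the two molecules to the ring. One more convention: by bond order is meant the Wiberg bond order in the IAO basis, by charge the IAO charge, at B3LYP-D3(BJ)/def2-SVP. In these terms C7-C4 has covered 20% of the way to its product bond order at the transition state, while C2-C5 has covered 33% of the way to its product bond order. Over both, the two forming bonds have made 27% of their change in bond order on average. As to its position, the blind forecast that the transition state would be central does not hold: this is an early transition state.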